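`C#[C:3][N@H+:8](C=C)[O-:6]`

Two bonds have to change, O6-C3 to be made and N8-C3 to be broken, in the reaction `C#[C:3][N@H+:8](C=C)[O-:6]>>C#[C:3][O:6][NH:8]C=C`. The bonds that change in this step: a carbon-oxygen bond forms and a carbon-nitrogen bond breaks; the members of its class, steps that start from one molecule, drawn from a public data set and recomputed here, share this pattern. The class takes in which changing bonds share an atom and leaves out all else in a structure; in size the members go up to 10 non-hydrogen atoms.

The reactant is an open-chain molecule of six non-hydrogen atoms, built around N8. As drawn, N8 carries four different substituents: a hydrogen, the oxygen O6, an ethynyl group joined through C3, and a vinyl group. N8 is thus a stereocentre, and the drawing fixes its configuration. N8 bears a formal positive charge. O6, bonded to N8 alone, bears a formal negative charge, and the molecule as a whole is neutral. C3 is the inner carbon of the ethynyl group, with a triple bond to the terminal carbon, which carries the alkyne hydrogen, and a single bond to N8. O6 and C3 are both attached to N8, one atom apart in the reactant. In the product, the new O6-C3 bond places O6 between C3 and N8 as a two-coordinate oxygen with no formal charge. N8 now bears three substituents and no formal charge, and the product is drawn with no stereocentre.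

Both barriers are electronic energies in the gas phase, counted from the minimum at the reactant end of the path, on geometries from B3LYP-D3(BJ)/def2-SVP. The barrier of this step: 20.1 kcal/mol at B3LYP/def2-SVP; 20.3 kcal/mol at B3LYP-D3(BJ)/def2-SVP; the move, +0.2 kcal/mol. Of its class 145 steps are computed alike: for them that move has a median of +0.8 kcal/mol, and eight of ten lie between +0.2 kcal/mol and +1.2 kcal/mol: this step lies at the lower edge of that span. For a next step of this class computed alike, add the class's median to its barrier at B3LYP/def2-SVP and allow 0.6 kcal/mol either way for the barrier at B3LYP-D3(BJ)/def2-SVP: the sum lay that near in eight of ten or more of the steps counted. This step's own two misses: 0.2 kcal/mol with nothing added, 0.6 kcal/mol with the median added (20.9 kcal/mol against 20.3 kcal/mol); the second is within the allowance; on this step the median added makes the miss larger, not smaller. This step is itself among the 145 steps counted.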